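Made and broken in `C/[CH:6]=[CH:8]/[CH2:7][S@@:3](C)=[O:1]>>C[C@@H:6]([CH:8]=[CH2:7])[O:1][S:3]C`: C6-O1 is the new bond, and C7-S3 is the bond that is lost. The step drawn here, read from left to right, is a [2,3]-sigmatropic rearrangement of an allylic sulfoxide or selenoxide (the Mislow-Evans type).

Notes on the reactant: it is a neutral sulfoxide, drawn with no formal charges, and its sulfur is a stereocentre. S3 carries three groups: O1 on a double bond, a methyl group and the methylene carbon C7. From C7 the chain runs to C8 and then to C6. C8 and C6 share the carbon-carbon double bond, drawn trans, and each has one hydrogen. C7 has two hydrogens. C6 also carries a methyl group. The reacting atoms are therefore five in number: O1, S3, C7, C8 and C6. The two methyl groups stay out of every bond change, one on sulfur and one on carbon.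

Bond by bond: O1 keeps S3 as a partner and C6-O1 forms, while C7-S3 breaks. S3-O1 drops to a single bond. In the carbon chain, C6-C8 drops to a single bond and C8-C7 rises to a double bond. At the saddle point the reacting atoms form a ring of five atoms.

New in the product: a terminal vinyl group, C8 and C7, now sits on C6, and C6 is a stereocentre bearing hydrogen, methyl, vinyl and O1. S3 now bears O1 and its methyl group, and it is a stereocentre no longer.

Barriers from the reactant at its lowest located minimum, in electronic energy, in the gas phase, on geometries optimised at B3LYP-D3(BJ)/def2-SVP. The barrier of this step: 12.3 kcal/mol at B3LYP/def2-SVP; 11.5 kcal/mol at B3LYP-D3(BJ)/def2-SVP; the move, -0.8 kcal/mol. In its class, 99 steps computed alike, the same change comes to -0.8 kcal/mol in the median and to between -1.5 kcal/mol and +0.1 kcal/mol in eight of ten: this step lies inside that span. In eight of ten or more of these steps the class's median, added to the barrier at B3LYP/def2-SVP, gave the barrier at B3LYP-D3(BJ)/def2-SVP to within 0.9 kcal/mol: on a next step of the class computed alike allow for that much. For this step too the sum came within the allowance: 11.5 kcal/mol, 0.0 kcal/mol from its barrier at B3LYP-D3(BJ)/def2-SVP; with nothing added the two barriers lie 0.8 kcal/mol apart; this step is itself among the 99 steps counted. B3LYP-D3(BJ)/def2-SVP puts this step's barrier too low: on the same geometries ωB97M-V/def2-TZVP gives 23.8 kcal/mol.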